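Which bonds have to be made and broken in `CC(=O)O[C:1]1=[CH:11][C@H:7]2[CH2:4][CH2:3][C@@H:2]1[C:6](C#N)=[C:10]2C#N>>CC(=O)O[c:1]1[cH:11][cH:7][c:10](C#N)[c:6](C#N)[cH:2]1.[CH2:4]=[CH2:3]`?

Between atoms that start apart, nothing has to be made, and two bonds have to break: C7-C4 and C2-C3. As drawn, from left to right, this step is a retro-Diels-Alder loss of an alkene from a bicyclooctadiene to an arene. The reactant, `CC(=O)O[C:1]1=[CH:11][C@H:7]2[CH2:4][CH2:3][C@@H:2]1[C:6](C#N)=[C:10]2C#N`, is a bicyclic diene with C2 and C7 as its bridgeheads, and three two-carbon bridges span these atoms. One bridge is C1 and C11, joined by a double bond. The second is C6 and C10, also joined by a double bond. The third is the saturated pair C3 and C4, two methylene carbons. Any two of the bridges close a six-membered ring with the bridgeheads.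

Now look at what sits at the reacting atoms. C2 and C7 carry one hydrogen each, C3 and C4 two each. C2 is bonded to C1, which bears the acetoxy group through its oxygen, and to C6, which bears a cyano group. C7 is bonded to C11, which bears a hydrogen, and to C10, which bears the second cyano group.

Two molecules stand on the product side. The smaller, `[CH2:4]=[CH2:3]`, is ethylene, built from C3 and C4 alone, and C3-C4 rises to a double bond. The other, `CC(=O)O[c:1]1[cH:11][cH:7][c:10](C#N)[c:6](C#N)[cH:2]1`, is an aryl acetate whose benzene ring runs through C1, C11, C7, C10, C6 and C2. C7-C11, C7-C10, C1-C2 and C2-C6 gain double-bond character. C11-C1 and C6-C10, drawn double in the reactant, become bonds of the benzene ring. The cyano groups stand on neighbouring ring atoms, and C1 lies para to C10.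

The energies are electronic, in the gas phase; both levels are run on one set of geometries, from B3LYP-D3(BJ)/def2-SVP; by reaction energy is meant the difference between the separate, relaxed molecules of the two sides. This step's reaction energy reads 4.8 kcal/mol at B3LYP-D3(BJ)/def2-SVP and 8.4 kcal/mol at ωB97M-V/def2-TZVP; the shift is +3.6 kcal/mol. In this class, with 149 steps counted, the median shift is +3.6 kcal/mol and eight of ten fall between +2.4 kcal/mol and +5.3 kcal/mol; this step, one of those counted, lies inside that span. On a further step of the class, the estimate of the reaction energy at ωB97M-V/def2-TZVP is the value at B3LYP-D3(BJ)/def2-SVP plus 3.6 kcal/mol, allowing 1.7 kcal/mol, that span's farthest reach from its median; that margin is on the change of level alone. Worked on this step, 4.8 kcal/mol plus 3.6 kcal/mol makes 8.4 kcal/mol: the value at ωB97M-V/def2-TZVP, to the tenth.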